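`COC(=O)C[N+:1](=[CH2:4])[O-:7].C1[CH:8]=[CH:9]1`

Let us start with the ring of five atoms in which the bonds change: C4, N1, O7, C9 and C8. Three of them come from `COC(=O)C[N+:1](=[CH2:4])[O-:7]`, where N1 carries the formal positive charge, O7 the formal negative one, and C4 is the methylene end doubly bonded to N1. The other two, C8 and C9, are the doubly bonded carbons of `C1[CH:8]=[CH:9]1`, a ring of three carbons. N1 also bears a methylene group that leads on to the methyl ester, and that side chain is drawn the same on both sides of the arrow.

We now draw the arrows. C4-C8 forms and O7-C9 forms, which ties the two molecules into `COC(=O)C[N:1]1[CH2:4][C@H:8]2C[C@H:9]2[O:7]1`. In the drawn structures C4-N1 drops to a single bond, and C8-C9 drops to a single bond as well. The formal charges on N1 and O7 are gone in the product, and the small carbon ring is still there, now sharing the bond between C8 and C9 with the new heterocycle. At the saddle point the reacting atoms close their ring of five in the endo arrangement.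

The saddle point and the minima on both sides of it are optimised at B3LYP-D3(BJ)/def2-SVP; all other levels we write down are single points on those geometries. What do we want to know? How high is the barrier at the geometry's own level, and what do the other three levels make of the same saddle point? How wide is the spread of numbers that a reader may meet for this one step?

One convention goes on the board before any energy: what follows is electronic energy at B3LYP-D3(BJ)/def2-SVP in the gas phase wherever nothing else is named, with each barrier counted from the separated molecules.

For the climb itself, with the plain parent level next to the geometry's own and then the two remaining levels, the barrier in electronic energy above the separated molecules in the gas phase, always with the saddle point and the minima on both sides as optimised at B3LYP-D3(BJ)/def2-SVP, comes to 0.9 kcal/mol at B3LYP-D3(BJ)/def2-SVP, 6.7 kcal/mol at B3LYP/def2-SVP, 2.5 kcal/mol at M06-2X/6-31G(d) and 5.4 kcal/mol at ωB97X-D/6-311+G(d,p).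

Now the other side of the arrow, in the same order. The geometry's own level yields a reaction energy of -58.8 kcal/mol in electronic energy between the separate, relaxed molecules of the two sides at B3LYP-D3(BJ)/def2-SVP in the gas phase. Next on the board comes a reaction energy of -54.1 kcal/mol in electronic energy between the separate, relaxed molecules of the two sides at B3LYP/def2-SVP//B3LYP-D3(BJ)/def2-SVP in the gas phase. Then we write a reaction energy of -67.3 kcal/mol in electronic energy between the separate, relaxed molecules of the two sides at M06-2X/6-31G(d)//B3LYP-D3(BJ)/def2-SVP in the gas phase. The fourth entry is a reaction energy of -60.0 kcal/mol in electronic energy between the separate, relaxed molecules of the two sides at ωB97X-D/6-311+G(d,p)//B3LYP-D3(BJ)/def2-SVP in the gas phase.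

Finally we set each barrier against that of the geometry's own level. To begin, in electronic energy in the gas phase, the change from B3LYP-D3(BJ)/def2-SVP to B3LYP/def2-SVP//B3LYP-D3(BJ)/def2-SVP raises the barrier, counted from the separated molecules, by 5.8 kcal/mol. Next, in electronic energy in the gas phase, the change from B3LYP-D3(BJ)/def2-SVP to M06-2X/6-31G(d)//B3LYP-D3(BJ)/def2-SVP raises the barrier, counted from the separated molecules, by 1.5 kcal/mol. And then, in electronic energy in the gas phase, the change from B3LYP-D3(BJ)/def2-SVP to ωB97X-D/6-311+G(d,p)//B3LYP-D3(BJ)/def2-SVP raises the barrier, counted from the separated molecules, by 4.4 kcal/mol.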